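Notes on two hydrogen shifts along one chain.

3-furyl member: `C=C/[CH:9]=[CH:3]\[CH:1]=[CH:7]/[CH2:8]c1ccoc1>>C=C[CH2:9]/[CH:3]=[CH:1]\[CH:7]=[CH:8]\c1ccoc1`

Benzyl member: `C=C/[CH:9]=[CH:3]\[CH:1]=[CH:7]/[CH2:8]Cc1ccccc1>>C=C[CH2:9]/[CH:3]=[CH:1]\[CH:7]=[CH:8]\Cc1ccccc1`

As drawn, from left to right, either reaction is a [1,5]-sigmatropic hydrogen shift.

The single change is the group on C8: a 3-furyl group in the 3-furyl member, a benzyl group in the benzyl member. In the 3-furyl member, a ring carbon of the furan is bonded straight to C8. That furan is a five-membered ring with one oxygen. In the benzyl member, a methylene stands between C8 and a phenyl ring. The rest of each reactant is the same: an open chain of seven carbons with three conjugated double bonds, a terminal vinyl group on C9, then C9-C3 and C1-C7 as double bonds, and C8 as the saturated end, carrying H8, a second hydrogen and the varied group. In both reactions, H8-C9 forms and H8-C8 breaks, with H8 passing between the two ends of the stretch C8, C7, C1, C3, C9. Along that stretch, C3-C9 and C7-C1 each drop to a single bond, while C1-C3 and C8-C7 each rise to a double bond. The varied group sits directly on a reacting atom, the one whose bond to H8 breaks. In each product, C9 is a methylene between the vinyl group and a conjugated diene running from C3 to C8, and the varied group stands on the C8 end of that diene.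

The energies at both levels rest on the geometries optimised at B3LYP-D3(BJ)/def2-SVP; a barrier means, for both members, the height above the reactant at its lowest located minimum; at 1.0 kcal/mol or less a gap counts as too close to call; electronic energy and the gas phase apply to every barrier here.

At B3LYP/def2-SVP, the 3-furyl member has a barrier of 39.3 kcal/mol and the benzyl member one of 41.0 kcal/mol: the two lie 1.7 kcal/mol apart, and the 3-furyl member has the lower barrier.

At B3LYP-D3(BJ)/def2-SVP the barrier is 36.4 kcal/mol for the 3-furyl member and 41.3 kcal/mol for the benzyl member; between the two lies a gap of 4.9 kcal/mol, the 3-furyl member being the lower.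

Going from B3LYP/def2-SVP to B3LYP-D3(BJ)/def2-SVP, the barrier of the 3-furyl member moves by -2.9 kcal/mol, that of the benzyl member by +0.3 kcal/mol; the gap between the two, counted as the benzyl member's barrier less the 3-furyl member's, changes from +1.7 kcal/mol to +4.9 kcal/mol, by 3.2 kcal/mol.

Across 243 counted pairs of 139 reactions in this class, barriers move by 2.5 kcal/mol in the median, gaps by 0.3 kcal/mol, each taken without its sign; in eight of ten pairs the gap moves by 0.8 kcal/mol at most; 113 of the pairs have a gap that is called at B3LYP/def2-SVP: at B3LYP-D3(BJ)/def2-SVP the order is kept in 99 of these, turned round in 1 and too close to call in 13; the class's count takes in this pair too.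

If a further pair of this class is in question, the estimate of the gap at B3LYP-D3(BJ)/def2-SVP is the gap at B3LYP/def2-SVP, to within 0.8 kcal/mol in eight cases of ten; the barriers themselves move at least twice as far: 2.5 kcal/mol in the median against 0.3 kcal/mol; none of these numbers says how accurate either level is.

Here the gap moves by 3.2 kcal/mol, which is beyond the allowance of 0.8 kcal/mol; the 3-furyl member has the lower barrier at B3LYP/def2-SVP and at B3LYP-D3(BJ)/def2-SVP alike: the order holds.

How often such an estimate holds was counted on some computed cases of the class; for further cases it may hold less often.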